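Begin at the reactant end of the path, before any bond has started to change. What lies in front of you? Read the reaction as drawn: `CC(C)/[C:6](C)=[S+:5]/[O-:3].COC(=O)[CH:1]=[CH2:9]>>COC(=O)[C@H:1]1[C@:6](C)(C(C)C)[S:5][O:3][CH2:9]1`. The step drawn here, read from left to right, is a 1,3-dipolar cycloaddition of a sulfine (a thiocarbonyl oxide) to an alkene.

Take the sulfine. Its three reacting atoms run C6, S5, O3. A double bond joins C6 to S5, S5 carries the formal positive charge, and O3, held to S5 by a single bond, carries the formal negative charge. What does C6 bear? A methyl group and an isopropyl group, so this carbon has no hydrogen on it. Neither S5 nor O3 carries any further group.

Now the alkene, methyl acrylate. Its double bond joins C1 to C9. C9 is a methylene end with two hydrogens. C1 carries one hydrogen and the ester group, a methyl ester whose carbonyl carbon is bonded directly to C1.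

Which bonds must change to reach the right-hand side? Two new bonds are needed. C6-C1 forms, joining the carbon of the sulfine to the ester-bearing carbon of the alkene. O3-C9 forms, joining the oxygen of the sulfine to the methylene end. C6-S5 drops to a single bond. C1-C9 drops to a single bond. S5-O3 is drawn as a single bond on both sides. The formal charges on S5 and O3 are gone from the product, which is drawn neutral at every atom.

What do you get on the right? A saturated ring of five atoms: three carbons, one sulfur and one oxygen. Walk round it: C1, C6, S5, O3, C9, and C9 is bonded back to C1. The sulfur and the oxygen are neighbours in that ring. C6 now bears the methyl group, the isopropyl group, S5 and C1. Next to it, C1 bears the ester group and its hydrogen. C9 stands between C1 and O3 as a methylene group.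

The path you are following has the exo shape, with the ester carbonyl group s-trans to the C1-C9 double bond, and at its saddle point the reacting atoms form a ring of five atoms.

At B3LYP-D3(BJ)/def2-SVP in the gas phase: electronic energies, counted from the complex of the two partners; a bond's progress is the share made of its change in Wiberg bond order between the path's two ends. 17.3 kcal/mol up to the saddle point, -26.1 kcal/mol from end to end of the path. At the saddle point C6-C1 measures 2.41 Å (bond order 0.30) and O3-C9 measures 1.94 Å (bond order 0.46). At the saddle point the two forming bonds have come 39% of their way on the mean; its class, 299 steps computed alike, has a median of 37%, with eight of ten from 33% to 39%: this step lies at the upper edge of that span, within a point of its end. These steps split at their median reaction energy, -30.6 kcal/mol: the more downhill half has its saddle points at a median of 36%, the other half at 38%: in this class the bonds have come less far at the saddle points of the more downhill steps; this step is of the less downhill half. Its class beside two others computed alike, in the order of their median reaction energies; each gives that median and the median of how far the bonds have come at the saddle points: a Diels-Alder reaction with an alkyne as the dienophile, 78 steps: -54.9 kcal/mol, 29%; this step's class, 299 steps: -30.6 kcal/mol, 37%; a Chugaev elimination, 42 steps: +2.6 kcal/mol, 45%. In this step's class the bonds have come within 4 points of the class's median in eight of ten or more of the steps: so much to allow for on a next step of the class; less far the more downhill that next step is. A basis as small as def2-SVP describes oxidised sulfur poorly. With the geometries unchanged, a better level, ωB97M-V/def2-TZVP, gives this step a barrier of 25.2 kcal/mol and a reaction energy of -22.4 kcal/mol. At ωB97M-V/def2-TZVP the median reaction energy for this step's class would be about -27 kcal/mol in place of -30.6 kcal/mol.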